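What happens to the barrier of this step when the calculation changes, and what do I allow for on a next step of its kind?

Start from the drawing, with the groups at the reacting atoms: `O=[C:9]1[CH2:5]/[C:2](=C/c2ncco2)[O:7]1>>O=[C:9]=[O:7].C(c1ncco1)=[C:2]=[CH2:5]`. As drawn, from left to right, this step is a loss of carbon dioxide from a 4-alkylidene beta-lactone to an allene. The ring of the reactant has four atoms: C9, C5, C2 and O7. C9 is a carbonyl carbon, with its carbonyl oxygen outside the ring, and it is bonded to C5 and O7. C5 is a methylene group lying between C9 and C2. C2 bears O7 and, through an exocyclic double bond, a methine carbon. That methine carries an oxazole ring, attached at the ring carbon between the nitrogen and the oxygen. In the step, C5-C9 and O7-C2 break, and the four-membered ring is gone. C9-O7 rises to a double bond, which gives carbon dioxide, `O=C=O`. C5-C2 rises to a double bond, and C2 is now the central carbon of the allene `[CH2:5]=[C:2]=Cc1ncco1`, double-bonded to the terminal methylene C5 and to the methine.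

The geometries come from B3LYP-D3(BJ)/def2-SVP; the barriers, electronic energies in the gas phase, count from the reactant at its lowest located minimum. From B3LYP/def2-SVP to B3LYP-D3(BJ)/def2-SVP this step's barrier goes from 52.5 kcal/mol to 51.7 kcal/mol: by -0.8 kcal/mol. Of its class 60 steps are computed alike: for them that move has a median of -0.8 kcal/mol, and eight of ten lie between -1.4 kcal/mol and -0.4 kcal/mol: this step lies inside that span. Take the barrier at B3LYP/def2-SVP of a next step computed alike and add the median of its class; the barrier at B3LYP-D3(BJ)/def2-SVP should lie within 0.6 kcal/mol of that: the sum lay that near in eight of ten or more of the steps counted. With nothing added this step's barriers at B3LYP/def2-SVP and at B3LYP-D3(BJ)/def2-SVP lie 0.8 kcal/mol apart; once the median is added the distance is 0.0 kcal/mol (the sum: 51.7 kcal/mol): within the allowance. This step is itself among the 60 steps counted.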